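Student: what does swapping the methyl group on the diene for a 2-thienyl group do to the barrier of its ring closure with the alkene that carries two cyano groups, and what differs at the transition state?

Tutor: Let us begin with the drawn reactions, and take them slowly. The methyl member is `C/[CH:9]=[CH:3]/[CH:5]=[CH2:1].N#C[C:2](C#N)=[CH2:4]>>C[C@H:9]1[CH:3]=[CH:5][CH2:1][CH2:4][C:2]1(C#N)C#N`. The 2-thienyl member has one group exchanged: `c1csc(/[CH:9]=[CH:3]/[CH:5]=[CH2:1])c1.N#C[C:2](C#N)=[CH2:4]>>N#C[C:2]1(C#N)[C@@H:9](c2cccs2)[CH:3]=[CH:5][CH2:1][CH2:4]1`.

Now read the labels. C1 joins C4, and C9 joins C2, the carbon that bears both cyano groups. Two bonds form, C1-C4 and C9-C2, and a ring of six carbons closes. Within the ring, C5-C3 rises to a double bond, while C1-C5, C3-C9 and C4-C2 each drop to a single bond.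

Where is the change? The exchanged group stands on C9, an atom that gains a bond in this step. C1 stands at the opposite end of the diene, with C5 and C3 between it and C9.

That leaves three open questions for you. Does the barrier change, and in which direction? What differs at C9 and its new bond in the transition state? Where does the step end?

Take the barrier to begin with. The energies here share one setting: the setting, unless another is named: electronic energy, ωB97M-V/def2-TZVP//B3LYP-D3(BJ)/def2-SVP, the gas phase, with a barrier measured from the separated molecules. For this pair, from the methyl member to the 2-thienyl member the barrier in electronic energy above the separated molecules at ωB97M-V/def2-TZVP//B3LYP-D3(BJ)/def2-SVP in the gas phase goes down by 2.2 kcal/mol, from 10.3 kcal/mol to 8.1 kcal/mol.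

Next we go to the transition states, and one definition comes in here: bond orders are Wiberg bond orders in the IAO basis and charges are IAO charges, at B3LYP-D3(BJ)/def2-SVP. Take the new bond at the carbon with the exchanged group, C9-C2, and set it beside C1-C4. At the transition state of the methyl member, C9-C2 is less advanced than C1-C4, and at the transition state of the 2-thienyl member, C9-C2 is less advanced than C1-C4.

How evenly do the two new bonds change? Here the synchronicity at the transition state of the methyl member, 0.50, is larger than that at the transition state of the 2-thienyl member, 0.37.

How far have they come? In the calculation, on average the two forming bonds stand at 31% of their change in bond order at the transition state of the methyl member, and on average the two forming bonds stand at 26% of their change in bond order at the transition state of the 2-thienyl member. On the place of the saddle point along the path, the transition state is early in both members.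

What about the atom that carries the group? The computed charges tell us that the charge on C9 at the transition state of the methyl member, -0.04 e, is more positive than that at the transition state of the 2-thienyl member, -0.08 e. For the remaining reacting carbons, the two members are about the same in the charge on C1, the charge on C4 and the charge on C2, all at the transition state.

Now look at where the step ends: the reaction energy in electronic energy between the separate, relaxed molecules of the two sides at ωB97M-V/def2-TZVP//B3LYP-D3(BJ)/def2-SVP in the gas phase for the 2-thienyl member, -43.3 kcal/mol, is higher than that for the methyl member, -47.4 kcal/mol.

One comparison remains for you to weigh, the two barriers in the geometry calculation, where the barrier in electronic energy above the separated molecules at B3LYP-D3(BJ)/def2-SVP in the gas phase for the methyl member, 3.4 kcal/mol, is higher than that for the 2-thienyl member, -0.4 kcal/mol.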